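`C[Si](C)(C)[N:2]=[N+:7]=[N-:8].C/[CH:9]=[CH:6]/C>>C[Si](C)(C)[N:2]1[N:7]=[N:8][C@H:6](C)[C@H:9]1C`

`C[Si](C)(C)[N:2]=[N+:7]=[N-:8].C/[CH:6]=[CH:9]/C=O>>C[Si](C)(C)[N:2]1[N:7]=[N:8][C@@H:6](C)[C@@H:9]1C=O`

The two reactions drawn here belong to one class: read from left to right, each is a 1,3-dipolar cycloaddition of an azide to an alkene.

The single change between the two structures is the group on C9: the methyl member carries a methyl group there, the formyl member a formyl group. Everything else is common to both. The azide is trimethylsilyl azide, a chain of three nitrogens, N2, N7 and N8, with the silicon on N2. The alkene has its double bond between C9 and C6, and C6 bears a methyl group in both members. The methyl member's alkene therefore has a methyl group on each end of the double bond, and the formyl member's is an aldehyde whose carbonyl carbon is joined directly to C9. In each reaction two bonds form: N2-C9 and N8-C6. N2-N7 drops to a single bond, C9-C6 drops to a single bond, and no bond is drawn as breaking. The changed group stands on a reacting atom, C9, one of the two alkene carbons that takes a new bond to nitrogen. The carbonyl of the formyl member stays intact as drawn. Each product is a triazoline, a five-membered ring of N2, N7, N8, C6 and C9, with a double bond between N7 and N8, the silyl group on N2, a methyl group on C6, and the methyl or formyl group on C9.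

All barriers here are electronic energies in the gas phase; both members' barriers are counted from the separated molecules; the geometries come from B3LYP-D3(BJ)/def2-SVP for both levels; at 1.0 kcal/mol or less a gap counts as too close to call.

At B3LYP-D3(BJ)/def2-SVP the barrier is 17.8 kcal/mol for the methyl member and 14.1 kcal/mol for the formyl member: the formyl member has the lower barrier, by 3.7 kcal/mol.

At ωB97M-V/def2-TZVP, the methyl member has a barrier of 23.7 kcal/mol and the formyl member one of 21.0 kcal/mol: the two lie 2.7 kcal/mol apart, and the formyl member has the lower barrier.

From B3LYP-D3(BJ)/def2-SVP to ωB97M-V/def2-TZVP the methyl member's barrier moves by +5.9 kcal/mol and the formyl member's by +6.9 kcal/mol; taken as the formyl member's barrier less the methyl member's, the gap is -3.7 kcal/mol at B3LYP-D3(BJ)/def2-SVP and -2.7 kcal/mol at ωB97M-V/def2-TZVP, a move of 1.0 kcal/mol.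

Taking the counted pairs of the class together, 490 pairs of 505 reactions, by size, the median move is 6.2 kcal/mol for a barrier and 0.4 kcal/mol for a gap, and eight gaps of ten move by 0.8 kcal/mol or less; counted over the 278 pairs whose gap is called at B3LYP-D3(BJ)/def2-SVP: the same order at ωB97M-V/def2-TZVP in 240, the other order in none, too close to call in 38; this pair is among those counted.

Should a further pair of this class come up, take the gap at B3LYP-D3(BJ)/def2-SVP as the estimate of the gap at ωB97M-V/def2-TZVP, usually to within 0.8 kcal/mol; a single barrier is another matter: its median move, 6.2 kcal/mol, is at least twice the gap's, 0.4 kcal/mol; what is counted is what the change of level does to a pair's gap, not the error of either level.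

With 1.0 kcal/mol, the move of this pair's gap lies beyond the allowance of 0.8 kcal/mol; the order of the two holds, with the formyl member the lower at B3LYP-D3(BJ)/def2-SVP as at ωB97M-V/def2-TZVP.

How often such an estimate holds was counted on some computed cases of the class; for further cases it may hold less often.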